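`F/[CH:3]=[CH:4]/[CH:9]=[CH2:7].C1CC1[CH:8]=[O:6]`

Fluorine sits on C3, one end of the diene `F/[CH:3]=[CH:4]/[CH:9]=[CH2:7]`, and C7, its other end, is a methylene carbon. The partner is the aldehyde `C1CC1[CH:8]=[O:6]`, in which a cyclopropyl group and a hydrogen sit on the carbonyl carbon C8, and O6 is the carbonyl oxygen. The product is the six-membered ring `F[C@H:3]1[CH:4]=[CH:9][CH2:7][C@H:8](C2CC2)[O:6]1`, a dihydropyran with one ring oxygen. The step drawn here, read from left to right, is a hetero-Diels-Alder reaction of a diene with a heterodienophile.

Two bonds are new on the product side: C7-C8 joins the methylene end of the diene to the carbonyl carbon, and C3-O6 joins the fluorine-bearing end to the carbonyl oxygen. No pair of atoms comes apart. C4-C3 drops to a single bond, C7-C9 drops to a single bond, and C8-O6 drops to a single bond. C9-C4, drawn single between the two inner carbons of the diene, rises to a double bond, the one double bond of the ring. C3 and C8, the two ring neighbours of O6, are stereocentres in the product: C3 bears fluorine and a hydrogen, and C8 bears the cyclopropyl group and a hydrogen.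

All energies are electronic energies in the gas phase; both levels are run on one set of geometries, from B3LYP-D3(BJ)/def2-SVP; reaction energies are differences between the separate, relaxed molecules of the two sides. For this step the calculation gives a reaction energy of -31.6 kcal/mol at B3LYP-D3(BJ)/def2-SVP and of -24.6 kcal/mol at B3LYP-D3(BJ)/def2-TZVP; the shift is +7.0 kcal/mol. For this class (648 counted steps), the median shift is +6.6 kcal/mol and eight of ten fall between +4.2 kcal/mol and +7.8 kcal/mol; this step, one of those counted, lies inside that span. For a further step of this class, add 6.6 kcal/mol to the value at B3LYP-D3(BJ)/def2-SVP, and the result estimates its reaction energy at B3LYP-D3(BJ)/def2-TZVP, give or take 2.4 kcal/mol (how far the span above reaches from its median); such a margin covers the move from one level to the other and says nothing of the error left at the second. Worked on this step, -31.6 kcal/mol plus 6.6 kcal/mol makes -25.0 kcal/mol, against -24.6 kcal/mol at B3LYP-D3(BJ)/def2-TZVP, 0.4 kcal/mol away, inside the margin. This step's reaction energy is better taken from ωB97M-V/def2-TZVP, which on the same geometries gives -33.4 kcal/mol.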